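Start with what sits at the reacting atoms in the reaction as drawn: `COC(=O)[C:7](Br)=[CH2:2].C[C:3](=[O:4])[O:10][OH:9]>>COC(=O)[C@@:7]1(Br)[CH2:2][O:9]1.C[C:3]([OH:4])=[O:10]`. As drawn, from left to right, this step is an epoxidation of an alkene by a peracid (the Prilezhaev reaction). You have two molecules in front of you. The alkene is `[CH2:2]=[C:7](Br)C(=O)OC`: C7 carries a bromine atom and the methyl ester group, and C2, at the other end of the double bond, is a methylene end with two hydrogens. Both substituents stand on the same alkene carbon. What about the peracid, `C[C:3](=[O:4])[O:10][OH:9]`? It is peracetic acid: C3 carries a methyl group, a double bond to O4 and a single bond to O10; O10 is joined to O9, and O9 carries H9. Which oxygen reaches the alkene? Read the labels of the products and you see that it is O9, the outer oxygen of the peroxide link. O9 has to give up both of its bonds: O9-O10 breaks and O9-H9 breaks. In their place O9 takes two new bonds to carbon: C2-O9 forms and C7-O9 forms, and C2-C7 drops to a single bond. Where does H9 go? It goes to the carbonyl oxygen of its own molecule: H9-O4 forms, C3-O4 drops to a single bond, and O10-C3 rises to a double bond. That molecule is now acetic acid, `CC(=O)O`. And what is new in `COC(=O)[C@@:7]1(Br)[CH2:2][O:9]1`? A three-membered ring of C2, C7 and O9, with C7 bearing the bromine atom, the ester group and the ring oxygen. The geometries come from B3LYP-D3(BJ)/def2-SVP; the barriers, electronic energies in the gas phase, count from the separated molecules. From B3LYP/def2-SVP to B3LYP-D3(BJ)/def2-SVP this step's barrier goes from 19.5 kcal/mol to 15.9 kcal/mol: by -3.6 kcal/mol. Of its class 149 steps are computed alike: for them that move has a median of -4.3 kcal/mol, and eight of ten lie between -5.4 kcal/mol and -3.5 kcal/mol: this step lies inside that span. Add the class's median to a barrier at B3LYP/def2-SVP: in eight of ten or more of these steps the sum lay within 1.1 kcal/mol of the barrier at B3LYP-D3(BJ)/def2-SVP; on a next step of the class allow for as much. This step's own sum, 15.2 kcal/mol, misses its barrier at B3LYP-D3(BJ)/def2-SVP by 0.7 kcal/mol: within the allowance. This step's barrier is better taken from ωB97M-V/def2-TZVP, which on the same geometries gives 29.5 kcal/mol.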